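`FC(F)(F)/[CH:1]=[CH:2]/[CH:6]=[CH2:4].c1cc(C[CH:8]=[O:7])ccn1`

Student: What is the barrier of this step, when one saddle point can be quoted as several numbers?

Tutor: Begin with the drawing, where the trifluoromethyl group sits on C1 at one end of the diene, C4 is the bare methylene at the other end, and the aldehyde carbon C8 carries a methylene bridge to a pyridine ring: `FC(F)(F)/[CH:1]=[CH:2]/[CH:6]=[CH2:4].c1cc(C[CH:8]=[O:7])ccn1>>FC(F)(F)[C@H:1]1[CH:2]=[CH:6][CH2:4][C@H:8](Cc2ccncc2)[O:7]1`. The step drawn here, read from left to right, is a hetero-Diels-Alder reaction of a diene with a heterodienophile. Two bonds form, C4-C8 and C1-O7. C6-C2 rises to a double bond, while C4-C6, C2-C1 and C8-O7 each drop to a single bond. The product is a ring of six atoms with O7 in it.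

Now take the structures alone. The forecaster reasoned that the trifluoromethyl group would pull electron density out of the diene and make it a poorer partner for a carbonyl. It thought the aldehyde would be a weakly reactive partner with no acid to activate it. The forecaster judged that the group on C8 would do little to activate the carbonyl. It expected all this to work against a low barrier. For the energy of the whole step, the forecaster reasoned that two pi bonds would be traded for two sigma bonds. It thought the strong carbonyl pi bond would make the step exothermic but less so than an all-carbon cycloaddition.

So we need one reference count, and then we can see what moves it. Throughout, the level is ωB97M-V/def2-TZVP//B3LYP-D3(BJ)/def2-SVP in the gas phase, the energies are given in electronic energy and a barrier is counted from the separated molecules, unless something else is named. The calculation finds a barrier of 25.5 kcal/mol at ωB97M-V/def2-TZVP//B3LYP-D3(BJ)/def2-SVP in the gas phase, in electronic energy, above the separated molecules. The blind forecast of 31.0 kcal/mol for the barrier in electronic energy above the separated molecules at ωB97M-V/def2-TZVP//B3LYP-D3(BJ)/def2-SVP in the gas phase proved 5.5 kcal/mol too high.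

Next, ask where the count begins. Start it from the complex that the two partners form, and the same saddle point gives a barrier of 28.2 kcal/mol at ωB97M-V/def2-TZVP//B3LYP-D3(BJ)/def2-SVP in the gas phase, in electronic energy, above the complex of the two partners. The distance between the two zeros has a number of its own. Counted from the complex of the two partners the barrier in electronic energy at B3LYP-D3(BJ)/def2-SVP in the gas phase is 4.8 kcal/mol higher than counted from the separated molecules. One caution: in a basis of this size each partner borrows the other's basis functions once the two are close, which lowers the complex and the transition state by a few kcal/mol against the separated molecules (basis-set superposition).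

Now leave the geometries alone and change the level. With the saddle point and the minima on both sides kept as optimised at B3LYP-D3(BJ)/def2-SVP, the barrier in electronic energy above the separated molecules in the gas phase comes to 19.0 kcal/mol at B3LYP-D3(BJ)/def2-SVP, 17.7 kcal/mol at B3LYP-D3(BJ)/6-31G(d), 24.3 kcal/mol at B3LYP-D3(BJ)/def2-TZVP, 25.6 kcal/mol at M06-2X/def2-TZVP and 25.5 kcal/mol at ωB97M-V/def2-TZVP. Each of these can be set against the level of the geometry. Going from B3LYP-D3(BJ)/def2-SVP to B3LYP-D3(BJ)/6-31G(d)//B3LYP-D3(BJ)/def2-SVP, in electronic energy in the gas phase, lowers the barrier, counted from the separated molecules, by 1.3 kcal/mol. Going from B3LYP-D3(BJ)/def2-SVP to B3LYP-D3(BJ)/def2-TZVP//B3LYP-D3(BJ)/def2-SVP, in electronic energy in the gas phase, raises the barrier, counted from the separated molecules, by 5.3 kcal/mol. Going from B3LYP-D3(BJ)/def2-SVP to M06-2X/def2-TZVP//B3LYP-D3(BJ)/def2-SVP, in electronic energy in the gas phase, raises the barrier, counted from the separated molecules, by 6.6 kcal/mol.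

Last comes where the step leads, the ring product. The path ends on a -27.1 kcal/mol reaction energy at ωB97M-V/def2-TZVP//B3LYP-D3(BJ)/def2-SVP in the gas phase, in electronic energy, between the minima at the two ends of the path. The calculation also has a -24.8 kcal/mol reaction energy at B3LYP-D3(BJ)/def2-SVP in the gas phase, in electronic energy, between the minima at the two ends of the path. It further gives a -29.5 kcal/mol reaction energy at ωB97M-V/def2-TZVP//B3LYP-D3(BJ)/def2-SVP in the gas phase, in electronic energy, between the separate, relaxed molecules of the two sides. On the energy of the whole step, the blind forecast of -18.0 kcal/mol for the reaction energy in electronic energy between the separate, relaxed molecules of the two sides at ωB97M-V/def2-TZVP//B3LYP-D3(BJ)/def2-SVP in the gas phase proved 11.5 kcal/mol too high.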